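Look first at what sits on the reacting atoms of `CO[C:9]([O:8][CH2:2][C:7](OC(F)(F)F)=[CH2:1])=[CH2:3]`. C9 carries a methoxy group besides O8 and the methylene end C3. C7 carries a trifluoromethoxy group and lies between the methylene C2, which is bonded to O8, and the methylene end C1. Which bonds must change to reach `CO[C:9](=[O:8])[CH2:3][CH2:1][C:7](OC(F)(F)F)=[CH2:2]`? C3-C1 forms and O8-C2 breaks. C9-O8 rises to a double bond, and so does C2-C7. C3-C9 drops to a single bond, as does C7-C1. At the transition state the reacting atoms form a ring of six atoms, and its shape is a boat.

How high would you place such a saddle point from the structures alone? The forecaster reasoned that the methoxy group on C9 should ease the step well below an allyl vinyl ether without it. It thought the trifluoromethoxy group on C7 would count for almost nothing. The boat shape, the forecaster argued, should cost something over a chair, and the barrier was guessed on top of that. For the reaction energy, the forecaster reasoned that trading a carbon-carbon double bond for an ester carbonyl should release a great deal of energy.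

Now you need a convention: energies are given in electronic energy at ωB97M-V/def2-TZVP//B3LYP-D3(BJ)/def2-SVP in the gas phase, unless something else is named, and a barrier is counted from the reactant at its lowest located minimum. For this saddle point the calculation finds a barrier in electronic energy above the reactant at its lowest located minimum at ωB97M-V/def2-TZVP//B3LYP-D3(BJ)/def2-SVP in the gas phase that comes to 28.6 kcal/mol. On the height of the climb, the blind forecast of 30.0 kcal/mol for the barrier in electronic energy above the reactant at its lowest located minimum at ωB97M-V/def2-TZVP//B3LYP-D3(BJ)/def2-SVP in the gas phase came out 1.4 kcal/mol too high, which counts as a hit.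

Is that the only number you can quote for this saddle point? Walk through the kinds of energy with me. With the vibrations at rest included, going from electronic energy to electronic energy with zero-point energy at B3LYP-D3(BJ)/def2-SVP in the gas phase lowers the barrier, counted from the reactant at its lowest located minimum, by 1.6 kcal/mol. One kind on, going from electronic energy to enthalpy at B3LYP-D3(BJ)/def2-SVP in the gas phase lowers the barrier, counted from the reactant at its lowest located minimum, by 1.8 kcal/mol. The harmonic free energy brings a barrier in free energy (harmonic, 1 atm) above the reactant at its lowest located minimum at ωB97M-V/def2-TZVP//B3LYP-D3(BJ)/def2-SVP in the gas phase that comes to 27.6 kcal/mol. What is the treatment of low modes after Grimme? Each vibration's entropy is placed between that of a harmonic oscillator and that of a free rotor, closer to the rotor the softer the vibration, while zero-point energy and enthalpy stay harmonic. Treated that way, the same saddle point has a barrier in free energy (low modes after Grimme, 1 atm) above the reactant at its lowest located minimum at ωB97M-V/def2-TZVP//B3LYP-D3(BJ)/def2-SVP in the gas phase that comes to 27.2 kcal/mol. Change the standard state of the harmonic value and you have a barrier in free energy (harmonic, 1 M) above the reactant at its lowest located minimum at ωB97M-V/def2-TZVP//B3LYP-D3(BJ)/def2-SVP in the gas phase that comes to 27.6 kcal/mol.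

And from where do you count? Starting at the other zero, you get a barrier in electronic energy above the minimum at the reactant end of the path at ωB97M-V/def2-TZVP//B3LYP-D3(BJ)/def2-SVP in the gas phase that comes to 27.0 kcal/mol.

That leaves the two ends of the step, where the computed result is a reaction energy of -39.1 kcal/mol in electronic energy between the separate, relaxed molecules of the two sides at ωB97M-V/def2-TZVP//B3LYP-D3(BJ)/def2-SVP in the gas phase. The blind forecast of -27.0 kcal/mol for the reaction energy in electronic energy between the separate, relaxed molecules of the two sides at ωB97M-V/def2-TZVP//B3LYP-D3(BJ)/def2-SVP in the gas phase came out 12.1 kcal/mol too high.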